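Notes to self on the methylcyclopentadiene plus acrolein case. What the forecaster could see: the two drawn molecules, the product, the list of bonds that change, the endo and s-cis shape of the saddle point, and the method. What it could not see: any energy, length or bond order from the calculation.

The structures before anything else. Partner A is `C[C:7]1=[CH:9][CH:1]=[CH:3]C1`, which bears C1, C3, C7 and C9, and partner B is `[CH2:8]=[CH:2]C=O`, which bears C2 and C8. The whole step is `C[C:7]1=[CH:9][CH:1]=[CH:3]C1.O=C[CH:2]=[CH2:8]>>C[C@@:7]12C[C@@H:3]([CH:1]=[CH:9]1)[C@@H:2](C=O)[CH2:8]2`. Partner A is a five-membered ring with a methyl group on C7. Partner B carries its aldehyde group on C2, and C8 is the methylene end. C7-C8 forms and C3-C2 forms, so the reacting atoms close a ring of six. In the drawing C7-C9 drops to a single bond, C1-C3 drops to a single bond, C8-C2 drops to a single bond, and C9-C1 rises to a double bond.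

Now the forecast, retold briefly. The forecaster reasoned that the methyl group pushes electron density toward the far terminus C3, so that pairing C3 with C8 would be the better match. It thought the pairing asked about here would therefore cost extra over a plain cyclopentadiene reference. The methyl group was also expected to get in the way of the approach at C7, which should add to the barrier. On the lengths, the forecaster argued that C8 is the end of partner B that takes the attack, so C7-C8 should be the tighter contact. It expected the methyl group to stretch that contact somewhat. C3-C2 was expected to stay long, since the forecaster pictured C2 as tied into the conjugated aldehyde system. For the position of the saddle point, the forecaster assumed an energy-releasing cycloaddition and expected the new bonds to be distant from their final lengths.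

On to the calculation, geometry before energies. The optimised saddle point has C7-C8 measuring 2.05 Å at the transition state. The forecast of 2.15 Å for C7-C8 is 0.10 Å longer than the calculated value and counts as a hit. The other contact comes out as C3-C2 measuring 2.47 Å. For this second distance, the forecast of 2.45 Å for C3-C2 is 0.02 Å shorter than the calculated value and counts as a hit. For reference, the finished adduct shows C7-C8 measuring 1.57 Å at the product end of the path and C3-C2 measuring 1.58 Å.

A definition I need for what comes next: by bond order is meant the Wiberg bond order in the IAO basis, by charge the IAO charge, at B3LYP-D3(BJ)/def2-SVP. In these terms C7-C8 has covered 48% of the way to its product bond order at the transition state, and C3-C2 has covered 26% of the way to its product bond order. Averaged, the two forming bonds have made 37% of their change in bond order on average. As to where the saddle point sits on the path, the blind forecast that the transition state would be early holds: the saddle point is early.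

Energies. Convention for these notes: unless something else is named, an energy here is an electronic energy at B3LYP-D3(BJ)/def2-TZVP on geometries from B3LYP-D3(BJ)/def2-SVP in the gas phase, and a barrier is counted from the separated molecules. The overall step comes with a -18.3 kcal/mol reaction energy in electronic energy between the separate, relaxed molecules of the two sides at B3LYP-D3(BJ)/def2-TZVP//B3LYP-D3(BJ)/def2-SVP in the gas phase. At the geometry level there is a split of the climb worth keeping: the 17.2 kcal/mol of electronic energy to distort partner A, the 10.4 kcal/mol of electronic energy to distort partner B and the electronic interaction energy of -20.8 kcal/mol between them add up to the barrier of 6.8 kcal/mol in electronic energy above the separated molecules at B3LYP-D3(BJ)/def2-SVP in the gas phase. The functional also matters for the number I write down, and one alternative gives a barrier of 12.5 kcal/mol in electronic energy above the separated molecules at ωB97M-V/def2-TZVP//B3LYP-D3(BJ)/def2-SVP in the gas phase. The reference value for these notes is a barrier of 10.9 kcal/mol in electronic energy above the separated molecules at B3LYP-D3(BJ)/def2-TZVP//B3LYP-D3(BJ)/def2-SVP in the gas phase. Against that figure, the blind forecast of 14.5 kcal/mol for the barrier in electronic energy above the separated molecules at B3LYP-D3(BJ)/def2-TZVP//B3LYP-D3(BJ)/def2-SVP in the gas phase lies 3.6 kcal/mol over the calculated value. B3LYP-D3(BJ)/def2-TZVP puts this step's reaction energy too high: on the same geometries ωB97M-V/def2-TZVP gives -28.5 kcal/mol.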